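`CCC[C:3]#[N+:7][S-:4].C[Se][CH:5]=[CH2:8]>>CCC[C:3]1=[N:7][S:4][CH2:8][C@@H:5]1[Se]C`

`CCC[C:3]#[N+:7][S-:4].CS[CH:5]=[CH2:8]>>CCC[C:3]1=[N:7][S:4][CH2:8][C@@H:5]1SC`

The two reactions drawn here belong to one class: read from left to right, each is a 1,3-dipolar cycloaddition of a nitrile sulfide to an alkene.

The single change between the two structures is one atom in the alkene: selenium in the methylseleno member, sulfur in the methylthio member. That atom carries a methyl group and stands directly on C5, a carbon that forms a new bond. Everything else is drawn the same in both. The partner is one nitrile sulfide: a propyl chain on C3, C3 triple-bonded to N7, and N7 bonded to S4, with a formal plus charge on N7 and a formal minus charge on S4. The double bond of the alkene is C5-C8, and C8 is a terminal methylene end.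

Two bonds form in both members, C3-C5 and S4-C8, and no bond breaks. C5-C8 drops to a single bond. C3-N7 is drawn triple in the nitrile sulfide and double in the product. Each product is a neutral five-membered ring of C3, N7, S4, C8 and C5, with the propyl chain on C3. C5 holds the varied group and one hydrogen, and is drawn as a stereocentre. C8 is a ring methylene between S4 and C5. In the methylthio member's product, S4 and the sulfur of the group are separate atoms, with C8 and C5 between them.

No structure is optimised anew for either level: the geometries are those of B3LYP-D3(BJ)/def2-SVP; both members' barriers are counted from the separated molecules; two barriers that lie 1.0 kcal/mol or less apart count as too close to call; the kind of energy and the medium stay the same throughout: electronic energy, in the gas phase.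

The methylseleno member comes to a barrier of 13.9 kcal/mol at B3LYP/def2-SVP, the methylthio member to one of 15.8 kcal/mol: the methylseleno member has the lower barrier, by 1.9 kcal/mol.

At B3LYP-D3(BJ)/def2-SVP, the methylseleno member has a barrier of 4.5 kcal/mol and the methylthio member one of 5.6 kcal/mol: the methylseleno member has the lower barrier, by 1.1 kcal/mol.

Going from B3LYP/def2-SVP to B3LYP-D3(BJ)/def2-SVP, the barrier of the methylseleno member moves by -9.4 kcal/mol, that of the methylthio member by -10.2 kcal/mol; with its sign, as the methylthio member's barrier less the methylseleno member's, the gap reads +1.9 kcal/mol and then +1.1 kcal/mol: a move of 0.8 kcal/mol.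

Across 522 counted pairs of 364 reactions in this class, barriers move by 9.3 kcal/mol in the median, gaps by 0.6 kcal/mol, each taken without its sign; in eight of ten pairs the gap moves by 1.8 kcal/mol at most; among the 317 pairs with a called gap at B3LYP/def2-SVP the order is the same at B3LYP-D3(BJ)/def2-SVP for 227, the other way round for 8 and too close to call for 82; the count takes in this pair too.

Turning to a further pair of the class, what the gap is at B3LYP/def2-SVP serves as the estimate at B3LYP-D3(BJ)/def2-SVP, and eight of ten stay within 1.8 kcal/mol of that; the barriers themselves move at least twice as far: 9.3 kcal/mol in the median against 0.6 kcal/mol; the 1.8 kcal/mol comes from the spread of the gaps' moves and says nothing of the error of either level.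

This pair's gap moves by 0.8 kcal/mol, within the allowance of 1.8 kcal/mol; and the order stands: the lower barrier is the methylseleno member's at B3LYP/def2-SVP and at B3LYP-D3(BJ)/def2-SVP.

How often such an estimate holds was counted on some computed cases of the class; for further cases it may hold less often.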